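`O=c1o[c:6](-c2ccccc2)[cH:4][cH:5][cH:9]1.CS[C:3]#[CH:8]>>CS[C:3]1=[CH:8][C@@:6]2(c3ccccc3)OC(=O)[C@@H:9]1[CH:5]=[CH:4]2`

`O=c1o[c:6](-c2ccccc2)[cH:4][cH:5][cH:9]1.[CH:3]#[CH:8]>>O=C1O[C@@:6]2(c3ccccc3)[CH:4]=[CH:5][C@@H:9]1[CH:3]=[CH:8]2`

One class holds both reactions shown: taken from left to right as drawn, either one is a Diels-Alder reaction of a 2-pyrone with an alkyne.

A single change separates the methylthio member from the hydrogen member: the group on C3, a methylthio group in the former and a hydrogen atom in the latter. On the left-hand side of each reaction stand two molecules: a phenyl-substituted pyrone common to both members, and an alkyne whose two carbons are C3 and C8. In the pyrone ring, C6 carries the phenyl group, C4 and C5 lie in sequence beyond it, and C9 stands beside the carbonyl carbon. The right-hand side of each reaction is one molecule, a bicyclic lactone with C6 and C9 as its bridgeheads; three bridges of two atoms join them: C4 and C5, C8 and C3, and the ring oxygen with the carbonyl carbon. The right-hand side has two bonds that the left-hand side lacks, C9-C3 and C6-C8. As drawn, no bond between two atoms is lost. C3-C8 is a triple bond on the left and a double bond on the right; C5-C4 rises to a double bond, while C9-C5 and C4-C6 drop to single bonds. The changed group stands directly on an atom whose bonds change: on each side it is attached to C3, which on the right-hand side is also bonded to C9.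

Both reaction energies are defined alike: the difference between the separate, relaxed molecules of the two sides, with the left-hand side subtracted; neither kind of energy has structures of its own: structures and harmonic frequencies are those of B3LYP-D3(BJ)/def2-SVP; two reaction energies within 1.0 kcal/mol of each other are too close to call; otherwise the more negative one is named as the lower; the level B3LYP-D3(BJ)/def2-SVP and the gas phase are common to the four reaction energies; the conditions behind a free energy are an ideal gas at 1 atm for each molecule, and 298.15 K; where two molecules become one, the free motion of two is traded for vibration in one, and the entropy so lost puts the reaction energy in free energy above the electronic one. In electronic energy the reaction energy of the methylthio member is -32.8 kcal/mol and that of the hydrogen member -32.6 kcal/mol; with a difference of 0.2 kcal/mol no lower member is named. In free energy, -15.3 kcal/mol is computed as the reaction energy of the methylthio member, -16.5 kcal/mol as that of the hydrogen member; the hydrogen member's reaction energy is the lower of the two, by 1.2 kcal/mol. Run the hydrogen member's reaction forwards and the methylthio member's backwards, on paper: the energy of that exchange is the hydrogen member's reaction energy less the methylthio member's. From electronic energy to free energy, +17.5 kcal/mol is the shift of the methylthio member's reaction energy and +16.1 kcal/mol that of the hydrogen member's; with its sign, the difference is +0.2 kcal/mol before and -1.2 kcal/mol after the change, 1.4 kcal/mol apart. In this class, where 533 pairs of 315 reactions are counted, the median sizes are 17.9 kcal/mol for the shift of a reaction energy and 0.6 kcal/mol for the change of a difference; in eight pairs out of ten the change stays at 1.9 kcal/mol or less; 414 pairs can be ranked in electronic energy, and in free energy the ranking is unchanged in 359, reversed in 2 and lost, as too close, in 53; this pair was itself counted. For one more pair from the class, the difference in electronic energy is kept as the estimate in free energy, with 1.9 kcal/mol either way covering eight cases out of ten; in 359 of the 414 ranked pairs the lower member stays the same; for a single reaction energy the median shift is 17.9 kcal/mol, two times the difference's 0.6 kcal/mol or more; the 1.9 kcal/mol reflects how the differences scatter, not how accurate the harmonic treatment is. In this pair the difference changes by 1.4 kcal/mol, within the rule's 1.9 kcal/mol; in electronic energy no lower member can be named, while in free energy the hydrogen member lies lower.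

How often such an estimate holds was counted on some computed cases of the class; for further cases it may hold less often.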